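`c1ccc([C@:1]23[CH:4]=[CH:11][C@H:9]([CH:3]=[CH:8]2)[CH2:10][CH2:2]3)nc1`

The bonds to watch are C1-C2 and C9-C10, in this reaction as drawn: `c1ccc([C@:1]23[CH:4]=[CH:11][C@H:9]([CH:3]=[CH:8]2)[CH2:10][CH2:2]3)nc1>>c1ccc(-[c:1]2[cH:4][cH:11][cH:9][cH:3][cH:8]2)nc1.[CH2:10]=[CH2:2]`. As drawn, from left to right, this step is a retro-Diels-Alder loss of an alkene from a bicyclooctadiene to an arene. The left side is one molecule, a bicyclooctadiene with a pyridine ring on its frame. The frame has two bridgehead carbons, C1 and C9, joined by three bridges: C4 and C11, C8 and C3, C2 and C10. C4-C11 and C3-C8 are drawn as double bonds, C2-C10 as a single bond. The right side holds two molecules: phenylpyridine, a benzene ring joined to a pyridine ring by a single bond, and ethene. C1-C2 and C9-C10 break, and that cuts the saturated bridge away from the frame at each end. No new bond joins atoms that are apart on the left. C10-C2 rises to a double bond, and C2 and C10 are the carbons of ethene. C1, C4, C11, C9, C3 and C8 make up the benzene ring of the product. C1-C4, C1-C8, C11-C9 and C9-C3, drawn single on the left, gain double-bond character. C4-C11 and C3-C8 are drawn as ring bonds of the arene on the right. The pyridine ring is bonded to C1 through the carbon next to its nitrogen. C9 carries a hydrogen, and C2 and C10 are methylene carbons. Throughout this class one molecule becomes two; everything here is at B3LYP-D3(BJ)/def2-SVP in the gas phase, the geometries and harmonic frequencies too; each reaction energy is the difference between the separate, relaxed molecules of the two sides: what the product side has, less what the reactant side has. In electronic energy the reaction energy is -7.1 kcal/mol, with zero-point energy -11.1 kcal/mol: this step's correction comes to -4.0 kcal/mol. The correction is a change in zero-point energy, the energy that every vibration keeps even at absolute zero: two molecules made from one have fewer vibrations together than the one had. Over all 8,144 computed steps in which one molecule becomes two, whatever their class, none larger than 24 non-hydrogen atoms, the median correction is -3.8 kcal/mol, four in five from -5.0 kcal/mol to -2.4 kcal/mol; for a step whose class is not counted, that gives: electronic reaction energy less 3.8 kcal/mol, margin 1.4 kcal/mol. -4.4 kcal/mol is the median correction of 149 counted steps of this one class; four in five of them lie from -4.9 kcal/mol to -3.6 kcal/mol; this step lies inside that range. The class's rule gives a further step's reaction energy with zero-point energy as its electronic reaction energy less 4.4 kcal/mol, give or take 0.8 kcal/mol, that range's farthest reach from its median; neither margin says how accurate a reaction energy is at this level: each measures the spread of the correction. For this step the coarser estimate is -10.9 kcal/mol, the computed value -11.1 kcal/mol: 0.2 kcal/mol away, inside the coarser rule's margin of 1.4 kcal/mol. The class's rule, worked likewise: -7.1 kcal/mol less 4.4 kcal/mol gives -11.5 kcal/mol, 0.4 kcal/mol from the computed -11.1 kcal/mol, inside the class's margin of 0.8 kcal/mol; here the coarser rule comes nearer.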